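What do people mean by "the barrier" of this step, when several different numbers can be quoted for one saddle point?

Start with the bonds to be made and broken in `C[Si](C)(C)/[CH:9]=[CH:3]/[CH:11]=[CH:7]\[CH:10]=[C:5](\Cl)[CH3:1]>>C[Si](C)(C)[CH2:9]/[CH:3]=[CH:11]\[CH:7]=[CH:10]/[C:5](Cl)=[CH2:1]`: H1-C9 forms and H1-C1 breaks. H1 starts on C1, the methyl carbon attached to C5, and C5 also carries the chlorine. Its destination, C9, stands at the other end of the chain and carries the trimethylsilyl group. Between those two ends run C5, C10, C7, C11 and C3, and the double bonds move along this chain. C1-C5, C10-C7 and C11-C3 each rise to a double bond, while C5-C10, C7-C11 and C3-C9 each drop to a single bond.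

The step drawn here, read from left to right, is a [1,7]-sigmatropic hydrogen shift.

The open matters are now numerical. How high does the saddle point stand above the reactant? What happens to that height when the kind of energy changes? And what happens when the same geometries are taken to another level?

An energy needs a convention before it means anything. Unless something else is named, an energy here is an electronic energy at ωB97M-V/def2-TZVP on geometries from B3LYP-D3(BJ)/def2-SVP in the gas phase, and a barrier is counted from the reactant at its lowest located minimum. The calculation finds a 29.1 kcal/mol barrier in electronic energy above the reactant at its lowest located minimum at ωB97M-V/def2-TZVP//B3LYP-D3(BJ)/def2-SVP in the gas phase for this step.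

Now walk up from the bare electronic energy, one term at a time. With zero-point energy included, the step has a 26.3 kcal/mol barrier in electronic energy with zero-point energy above the reactant at its lowest located minimum at ωB97M-V/def2-TZVP//B3LYP-D3(BJ)/def2-SVP in the gas phase. Enthalpy comes next, at a 25.5 kcal/mol barrier in enthalpy above the reactant at its lowest located minimum at ωB97M-V/def2-TZVP//B3LYP-D3(BJ)/def2-SVP in the gas phase. Free energy then brings a 27.9 kcal/mol barrier in free energy (harmonic, 1 atm) above the reactant at its lowest located minimum at ωB97M-V/def2-TZVP//B3LYP-D3(BJ)/def2-SVP in the gas phase. Treating the low modes after Grimme gives a 27.5 kcal/mol barrier in free energy (low modes after Grimme, 1 atm) above the reactant at its lowest located minimum at ωB97M-V/def2-TZVP//B3LYP-D3(BJ)/def2-SVP in the gas phase.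

One choice remains inside the free energy. The standard state of a free energy for a dissolved species is the fixed reference concentration at which that species is counted. On that footing, the harmonic treatment comes to a 27.9 kcal/mol barrier in free energy (harmonic, 1 M) above the reactant at its lowest located minimum at ωB97M-V/def2-TZVP//B3LYP-D3(BJ)/def2-SVP in the gas phase. The treatment after Grimme comes to a 27.5 kcal/mol barrier in free energy (low modes after Grimme, 1 M) above the reactant at its lowest located minimum at ωB97M-V/def2-TZVP//B3LYP-D3(BJ)/def2-SVP in the gas phase.

The same ladder can also be read as shifts at the level that built the geometries. There, going from electronic energy to electronic energy with zero-point energy at B3LYP-D3(BJ)/def2-SVP in the gas phase lowers the barrier, counted from the reactant at its lowest located minimum, by 2.8 kcal/mol. One rung on, going from electronic energy to enthalpy at B3LYP-D3(BJ)/def2-SVP in the gas phase lowers the barrier, counted from the reactant at its lowest located minimum, by 3.7 kcal/mol. At the end of that ladder, going from electronic energy to free energy (low modes after Grimme, 1 atm) at B3LYP-D3(BJ)/def2-SVP in the gas phase lowers the barrier, counted from the reactant at its lowest located minimum, by 1.6 kcal/mol.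

Now hold the geometries fixed and change only the method applied to them. With the saddle point and the minima on both sides kept as optimised at B3LYP-D3(BJ)/def2-SVP, the barrier in electronic energy above the reactant at its lowest located minimum in the gas phase comes to 23.7 kcal/mol at B3LYP-D3(BJ)/def2-SVP, 27.8 kcal/mol at M06-2X/6-31G(d), 22.0 kcal/mol at PBE0-D3(BJ)/def2-SVP, 27.3 kcal/mol at ωB97X-D/def2-TZVP and 29.1 kcal/mol at ωB97M-V/def2-TZVP. Each of those values can be set against the level that built the geometries. In electronic energy in the gas phase, the change from B3LYP-D3(BJ)/def2-SVP to M06-2X/6-31G(d)//B3LYP-D3(BJ)/def2-SVP raises the barrier, counted from the reactant at its lowest located minimum, by 4.0 kcal/mol. Next, in electronic energy in the gas phase, the change from B3LYP-D3(BJ)/def2-SVP to PBE0-D3(BJ)/def2-SVP//B3LYP-D3(BJ)/def2-SVP lowers the barrier, counted from the reactant at its lowest located minimum, by 1.8 kcal/mol. Lastly, in electronic energy in the gas phase, the change from B3LYP-D3(BJ)/def2-SVP to ωB97X-D/def2-TZVP//B3LYP-D3(BJ)/def2-SVP raises the barrier, counted from the reactant at its lowest located minimum, by 3.5 kcal/mol.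

Where does the step lead? The step ends with a 2.8 kcal/mol reaction energy in electronic energy between the minima at the two ends of the path at ωB97M-V/def2-TZVP//B3LYP-D3(BJ)/def2-SVP in the gas phase. The step also shows a 1.8 kcal/mol reaction energy in electronic energy between the minima at the two ends of the path at B3LYP-D3(BJ)/def2-SVP in the gas phase.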